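Student: How high is the barrier for putting `[NH:6]=[O:1]` into the ester `CC[O:5][C:8](C)=O`, and what does the number depend on?

Start with the bonds. The product `CC[O:5][NH:6][O:1][C:8](C)=O` needs two new bonds: N6-O5 forms and C8-O1 forms. One bond of the ester, C8-O5, breaks. In the drawn structures N6-O1 drops to a single bond. The whole change, with labels, is `CC[O:5][C:8](C)=O.[O:1]=[NH:6]>>CC[O:5][NH:6][O:1][C:8](C)=O`.

Look at what this asks of the atoms. O5 is the ethoxy oxygen and C8 the acyl carbon to which it is bonded in the ester. N6 and O1 are bonded to each other in the small molecule. In the product the N6 and O1 pair stands between O5 and C8. At the saddle point the four reacting atoms O5, N6, O1 and C8 form a ring of four atoms.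

Now the energy, and with it a convention that you need to know: the level is B3LYP-D3(BJ)/def2-SVP in the gas phase and the energies are given in electronic energy, unless something else is named; a barrier is counted from the separated molecules. The saddle point and the minima on both sides were optimised at this level, and every other level named below is a single point on those structures.

What does each change of level do to the barrier? Take them one by one, beginning with the level whose name stands closest to the geometry's own. According to the calculation, going from B3LYP-D3(BJ)/def2-SVP to B3LYP/def2-SVP//B3LYP-D3(BJ)/def2-SVP, in electronic energy in the gas phase, raises the barrier, counted from the separated molecules, by 4.9 kcal/mol. Next, going from B3LYP-D3(BJ)/def2-SVP to M06-2X/def2-TZVP//B3LYP-D3(BJ)/def2-SVP, in electronic energy in the gas phase, raises the barrier, counted from the separated molecules, by 9.6 kcal/mol. For the remaining level, going from B3LYP-D3(BJ)/def2-SVP to ωB97M-V/def2-TZVP//B3LYP-D3(BJ)/def2-SVP, in electronic energy in the gas phase, raises the barrier, counted from the separated molecules, by 7.0 kcal/mol.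

And how high is the barrier itself in each case? As computed, the barrier in electronic energy above the separated molecules in the gas phase, always with the saddle point and the minima on both sides as optimised at B3LYP-D3(BJ)/def2-SVP, comes to 49.6 kcal/mol at B3LYP-D3(BJ)/def2-SVP, 54.5 kcal/mol at B3LYP/def2-SVP, 59.2 kcal/mol at M06-2X/def2-TZVP and 56.6 kcal/mol at ωB97M-V/def2-TZVP.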